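Take nothing on trust and start at the reactant end of the path, where every bond stands as drawn. The step is drawn as `COC(C)(C)[CH:5]=[O+:3][BH3-:4]>>COC(C)(C)[CH2:5][O:3][BH2:4]`. The step drawn here, read from left to right, is a hydride shift from boron to carbon in the Lewis adduct of a borane and a carbonyl compound.

Check the drawing atom by atom. The labels mark three atoms: O3, B4 and C5. On the left, O3 carries a formal positive charge and B4 a formal negative one. O3 is joined to C5 by a double bond and to B4 by a single bond. B4 carries three hydrogens, and H4 is the one of them that moves. C5 has one hydrogen of its own and one carbon neighbour, and that neighbour bears two methyl groups and a methoxy group. B4 and C5 are both neighbours of O3, so H4 moves between two atoms that share a bonded partner.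

On the right, both formal charges are gone. The former H4 is bonded to C5, which now has two hydrogens, and B4 keeps two. The drawing therefore demands two changes at H4: H4-C5 forms and B4-H4 breaks. C5-O3 drops to a single bond. O3 is joined to B4 by a single bond in both drawings, and O3 has no hydrogen on either side. The carbon neighbour of C5 and its three groups are drawn alike on both sides, and none of their atoms bears a label.

The drawing names atoms and bonds, and a sceptic asks for the terms of every number from now on. Barriers are counted from the minimum at the reactant end of the path; unless something else is named they are given in electronic energy, in the gas phase, at B3LYP-D3(BJ)/def2-SVP. For the bonds, bond orders are Wiberg bond orders in the IAO basis.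

How high is the climb from the reactant end? Computed, it comes out as a barrier in electronic energy above the minimum at the reactant end of the path at B3LYP-D3(BJ)/def2-SVP in the gas phase that comes to 14.7 kcal/mol. Beside it stands a barrier in electronic energy above the minimum at the reactant end of the path at ωB97M-V/def2-TZVP//B3LYP-D3(BJ)/def2-SVP in the gas phase that comes to 13.1 kcal/mol.

Where does the transition state lie? The transition state comes at 6% of the stretch of the path in which the bonds change. Judged by how far the bond changes have come at the transition state, 8% on average (under 40% early, over 60% late), the transition state is early; the per cent of the stretch says where it lies on the way, which is another measure. Along the path the bonds change in one stage.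

Now take H4 itself: how far does it stand from C5, and how far from B4? At 25% of the stretch of the path in which the bonds change the electronic energy at B3LYP-D3(BJ)/def2-SVP in the gas phase is 13.1 kcal/mol above the minimum at the reactant end of the path, with H4-C5 at 1.79 Å (bond order 0.19), B4-H4 at 1.29 Å (0.70).

Has H4 really left B4, and what do H4-C5 and B4-H4 show further on? At 99% of that stretch the energy is -15.8 kcal/mol, with H4-C5 at 1.11 Å (bond order 0.88), B4-H4 at 2.02 Å (0.04).

At 99% of that stretch the path is not yet at its end: the energy there lies 22.2 kcal/mol above the minimum at the product end of the path. The calculation gives a -38.0 kcal/mol reaction energy in electronic energy between the minima at the two ends of the path at B3LYP-D3(BJ)/def2-SVP in the gas phase.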